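`CO[C:1](C)=[C:2]=O.FC(F)[CH:7]=[O:6]>>CO[C@@:1]1(C)[C:2](=O)[O:6][C@@H:7]1C(F)F`

`C[C:1](Cl)=[C:2]=O.FC(F)[CH:7]=[O:6]>>C[C@@:1]1(Cl)[C:2](=O)[O:6][C@H:7]1C(F)F`

Taken from left to right as drawn, the one reaction is a [2+2] cycloaddition of a ketene with a carbonyl compound to a beta-lactone and so is the other.

The single change between the two structures is one group on C1: the methoxy member carries a methoxy group there, bound through its oxygen atom, and the chloro member carries a chlorine atom. On the left-hand side of each reaction stand two separate molecules. One is the ketene, in which C1 also bears a methyl group and is double-bonded to C2, and C2 is double-bonded to its own oxygen atom. The other is the aldehyde, in which C7 bears a hydrogen atom and a difluoromethyl group and is double-bonded to O6. On the right-hand side of each reaction stands one molecule, the beta-lactone, whose four-membered ring runs through C1, C2, O6 and C7 and closes back on C1. The right-hand side has two bonds that the left-hand side lacks: C1-C7 forms and C2-O6 forms. Of the double bonds on the left-hand side, C1-C2 drops to a single bond and C7-O6 drops to a single bond. The changed group sits directly on an atom whose bonds change, on both sides: on the ketene carbon C1 at the left, on the ring carbon C1 at the right.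

Reactants and products keep their gas-phase structures, and the solvent model is applied to these in a single-point calculation; both reaction energies are defined alike: the difference between the separate, relaxed molecules of the two sides, with the left-hand side subtracted; reaction energies are ranked with their signs, the more negative being the lower, and not ranked at 1.0 kcal/mol or less apart; what is compared throughout is the electronic reaction energy at B3LYP-D3(BJ)/def2-SVP.

In the gas phase, -46.7 kcal/mol is computed as the reaction energy of the methoxy member, -42.7 kcal/mol as that of the chloro member; the difference comes to 4.0 kcal/mol, and the lower value belongs to the methoxy member.

The methoxy member's reaction energy in a conductor-like polarizable continuum model of acetonitrile amounts to -47.4 kcal/mol, the chloro member's to -43.2 kcal/mol, so that the methoxy member lies 4.2 kcal/mol lower.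

The chloro member's reaction energy less the methoxy member's equals the energy of an exchange on paper, in which the chloro member's reaction runs forwards and the methoxy member's backwards.

The methoxy member's reaction energy shifts by -0.7 kcal/mol between the gas phase and the conductor-like model of acetonitrile; the chloro member's shifts by -0.5 kcal/mol; that takes the difference from +4.0 kcal/mol to +4.2 kcal/mol: a change of 0.2 kcal/mol.

Within the class (461 counted pairs from 357 reactions), a pair's difference changes by a median of 0.3 kcal/mol, against 0.5 kcal/mol for a reaction energy alone, both as sizes; in eight pairs out of ten the change is 0.8 kcal/mol or less; a lower member is named in the gas phase in 393 pairs; in the conductor-like model of acetonitrile that member stays lower in 383, gives way in none, and the call is too close in 10; this pair was itself counted.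

If a further pair from the class is to be judged, no correction is applied: the difference in the gas phase is taken over in the conductor-like model of acetonitrile, and eight times out of ten that misses by 0.8 kcal/mol or less; in 383 of the 393 ranked pairs the lower member stays the same; for a single reaction energy the median shift is 0.5 kcal/mol, above the difference's 0.3 kcal/mol yet under two times that; the 0.8 kcal/mol reflects how the differences scatter, not how accurate the continuum model is.

Held against that rule, this pair's difference changes by 0.2 kcal/mol, within the rule's 0.8 kcal/mol; the ranking is the same both times: the methoxy member lies lower in the gas phase and in the conductor-like model of acetonitrile.

How often such an estimate holds was counted on some computed cases of the class; for further cases it may hold less often.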